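What could the forecaster see? The structures and the bonds that change. What could it not see? Any number of the calculation. I take the same seat. Here is the step as drawn: `c1c(Cn2nnc(c2/[NH+:3]=[C:6](\c2ccc(cc2)F)C)C(=O)N)ccc(Cl)c1.[c:8]1(C)[nH:4]cc[cH:7]1.O(c1ccccc1)P([O-])(=O)Oc1ccccc1>>O=C(N)c1c([NH:3][C@@:6](C)(c2ccc(F)cc2)[C@H:7]2C=C[NH+:4]=[C:8]2C)n(Cc2ccc(cc2)Cl)nn1.c1c(cccc1)OP(=O)([O-])Oc1ccccc1`. The change drawn is an addition of an indole or pyrrole to an iminium ion, with a phosphate beside both.

I read the labels. In the reactant C6 carries a methyl group and a fluorophenyl ring, and it is double-bonded to N3. N3 bears the positive charge and a triazole ring. In the pyrrole ring, C7 sits next to C8. C8 bears the methyl group and is bonded to N4. One bond forms: C6-C7. In the product C6-N3 is drawn single and C7-C8 is drawn single. C8-N4 is drawn double there, with the charge on N4. The diphenyl phosphate is drawn the same on both sides.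

Now the forecaster's reasoning. The forecaster reasoned that forming a quaternary centre at C6 would be demanding. The forecaster judged C7 a beta position and less nucleophilic than the alpha positions. Loss of aromatic character in the pyrrole should add to the cost. The forecaster assumed that the phosphate would pull on the proton at N3 and temper the iminium ion. The triazole and the fluorophenyl ring should keep C6 reasonably electrophilic. The forecaster expected the phosphate to bridge both nitrogens and lower the cost. The forecaster concluded with one figure for the barrier. The forecaster expected the substituents on C6 to keep the forming bond fairly long, and it guessed a length for that too.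

Now the calculation. For the energies, barriers count from the reactant-side minimum, as gas-phase electronic energy, unless noted; at the reactant end the molecules lie together as one complex. Both geometries and energies were obtained with OrbMol v2 (a neural network potential).

How high is the climb? The step faces a 19.6 kcal/mol barrier. The blind forecast of 16.0 kcal/mol for the barrier lies 3.6 kcal/mol under the calculated value. One starting conformer underlies the barrier.

What about the balance of the step? This step carries a 14.9 kcal/mol reaction energy between the minima at either end, with the products still together as an ion pair.

I turn to the bonds. The bond orders are Wiberg's, computed with GFN2-xTB. The saddle point has a bond order of 0.48 for C6-C7 at the saddle and a bond order of 1.20 for C6-N3. On the pyrrole side it has a bond order of 1.19 for C7-C8 and a bond order of 1.45 for C8-N4.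

Next, the distance itself. The calculation places C6-C7 at 1.61 Å at the end of the path. The saddle point has C6-C7 at 1.96 Å at the saddle point. The guess of 2.10 Å for C6-C7 is 0.14 Å longer than the calculated value. The potential was trained to match ωB97M-V in def2-TZVPD. To agree with DFT on steps of this kind, the energy of the saddle point was raised by four tenths of a kcal/mol.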